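Bonds to make and break in `C/[N+:9]([CH2-:6])=[CH:5]/C#N.CO[C:3](C)=[CH2:2]>>CO[C@:3]1(C)[CH2:6][N:9](C)[C@@H:5](C#N)[CH2:2]1`: C5-C2 and C6-C3 are the two new ones, and nothing is cut outright. The step drawn here, read from left to right, is a 1,3-dipolar cycloaddition of an azomethine ylide to an alkene. Left side, molecule by molecule. The ylide `[CH2-:6]/[N+:9](C)=[CH:5]\C#N` is a three-atom chain of C6, N9 and C5: C6 is a methylene end with the formal minus charge, N9 carries the formal plus charge and a methyl group, and C5 bears one hydrogen and the cyano group and is double-bonded to N9. Its partner `[CH2:2]=[C:3](C)OC` is an enol ether: C2 is a methylene end double-bonded to C3, and C3 bears a methoxy group and a methyl group. Right side: `CO[C@@:3]1(C)[CH2:2][C@H:5](C#N)[N:9](C)[CH2:6]1` is one neutral molecule, a pyrrolidine, with a five-membered ring holding one nitrogen. Going round it: N9, C5, C2, C3, C6. C2-C3 drops to a single bond. The double bond from the ylide's nitrogen to its cyano-bearing carbon is a single bond in the product, and the formal charges are gone. C3 and C5 are stereocentres as drawn, and C2 and C6 are ring methylenes.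

Both levels are run on one set of geometries, from B3LYP-D3(BJ)/def2-SVP; by reaction energy is meant the difference between the separate, relaxed molecules of the two sides; the energies are electronic, in the gas phase. This step's reaction energy reads -42.1 kcal/mol at B3LYP/def2-SVP and -50.9 kcal/mol at B3LYP-D3(BJ)/def2-SVP: a shift of -8.8 kcal/mol. For this class (449 counted steps), the median shift is -8.0 kcal/mol and eight of ten fall between -9.3 kcal/mol and -6.5 kcal/mol; this step, one of those counted, lies inside that span. As to a further step of the class, the class's rule gives that step's reaction energy at B3LYP-D3(BJ)/def2-SVP as the one at B3LYP/def2-SVP less 8.0 kcal/mol, allowing 1.5 kcal/mol, as far as that span reaches from the median; it is the shift's spread that the margin measures: how near either level comes to the true value is another matter. Applied to this step, the rule turns -42.1 kcal/mol into -50.1 kcal/mol (less 8.0 kcal/mol), where B3LYP-D3(BJ)/def2-SVP gives -50.9 kcal/mol; the two values lie 0.8 kcal/mol apart, inside the margin.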